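`c1ccc([N+:9](=[CH2:5])[O-:2])cc1.C[CH:7]=[CH2:8]`

Notes to self on this step. Bonds to make: C5-C8 and O2-C7. Drawn double bonds that have to go: C5-N9 and C8-C7. The step as drawn is `c1ccc([N+:9](=[CH2:5])[O-:2])cc1.C[CH:7]=[CH2:8]>>C[C@@H:7]1[O:2][N:9](c2ccccc2)[CH2:5][CH2:8]1`. The step drawn here, read from left to right, is a 1,3-dipolar cycloaddition of a nitrone to an alkene.

Left side. N9 carries the phenyl group and O2, and it is double-bonded to the methylene carbon C5. N9 has the formal plus charge and O2 the formal minus charge. In the other molecule, C7 bears the methyl group and is double-bonded to C8, the terminal methylene carbon.

Right side. O2 is now bonded to C7 and C5 is now bonded to C8, so a five-membered ring closes, running O2, N9, C5, C8, C7. C5-N9 drops to a single bond. C8-C7 drops to a single bond. N9-O2 is drawn single on both sides. The formal charges are gone from the drawing. Every atom on the left turns up on the right. N9 keeps its phenyl group. C7 keeps its methyl group and now has four different substituents: methyl, hydrogen, O2 and C8. The path in the calculation runs through the endo transition state, with methyl as the reference group.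

Conventions for these notes: energies are given in electronic energy at B3LYP-D3(BJ)/def2-SVP in the gas phase and a barrier is counted from the complex of the two partners, unless something else is named. For the bonds, the charges are IAO charges and the bond orders are of Wiberg's kind, in the IAO basis.

The path has a single stage.

Watch C5-C8 and O2-C7 here: once 4% of the stretch of the path in which the bonds change lies behind, the electronic energy at B3LYP-D3(BJ)/def2-SVP in the gas phase has come to 3.2 kcal/mol above the complex of the two partners; C5-C8 measures 2.74 Å (bond order 0.06), O2-C7 measures 2.65 Å (0.05).

Where does the transition state lie? The transition state lies at 45% of the stretch of the path in which the bonds change.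

How high is the climb to it? The calculation has a barrier of 10.0 kcal/mol at B3LYP-D3(BJ)/def2-SVP in the gas phase, in electronic energy, above the complex of the two partners. Right beside it stands a barrier of 14.7 kcal/mol at ωB97M-V/def2-TZVP//B3LYP-D3(BJ)/def2-SVP in the gas phase, in electronic energy, above the complex of the two partners.

How far have the bond changes come at the transition state? Judged by how far the bond changes have come at the transition state, 34% on average (under 40% early, over 60% late), the transition state is early; the per cent of the stretch says where it lies on the way, which is another measure.

Back to the atoms C5, C8, O2 and C7: once 51% of the stretch of the path in which the bonds change lies behind, the electronic energy at B3LYP-D3(BJ)/def2-SVP in the gas phase has come to 9.5 kcal/mol above the complex of the two partners; C5-C8 measures 2.10 Å (bond order 0.48), O2-C7 measures 2.19 Å (0.34).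

At 51% of that stretch the path is not yet at its end: the energy there lies 41.9 kcal/mol above the minimum at the product end of the path. The step as a whole has a -32.4 kcal/mol reaction energy at B3LYP-D3(BJ)/def2-SVP in the gas phase, in electronic energy, between the minima at the two ends of the path.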